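Here is the step as drawn: `Br[C:6]#[N+:7][O-:1].CS[C:3](C)=[CH2:9]>>CS[C@@:3]1(C)[C:6](Br)=[N:7][O:1][CH2:9]1`. Take the left-hand partner, `[O-:1][N+:7]#[C:6]Br`, first. Bromine sits on C6, a triple bond ties C6 to N7, and N7 has a formal positive charge and carries O1 with its formal negative charge. In the other partner, `[CH2:9]=[C:3](C)SC`, the double bond runs from C3 to C9. C3 carries a methyl group and a sulfur that bears its own methyl group, while C9 is a plain methylene end. As drawn, from left to right, this step is a 1,3-dipolar cycloaddition of a nitrile oxide to an alkene.

Two bonds form, C6-C3 and O1-C9. C3-C9 drops to a single bond, and C6-N7 is drawn as a double bond in the product. That product has a ring of five atoms, with bromine on C6 and both groups on C3.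

The saddle point and the minima on both sides were optimised at B3LYP-D3(BJ)/def2-SVP, and at that saddle point the reacting atoms form a ring of five atoms. When I pull a barrier out of a paper, I want to know what stands behind it. How high is this one, and what does each of the other levels give for it?

The level is B3LYP-D3(BJ)/def2-SVP in the gas phase, the energies are given in electronic energy and a barrier is counted from the separated molecules, unless something else is named. The step carries a barrier that comes to 8.8 kcal/mol in electronic energy above the separated molecules at B3LYP-D3(BJ)/def2-SVP in the gas phase. Every other level is a single point on those optimised structures. Staying with the same basis set, the next level has a barrier that comes to 17.8 kcal/mol in electronic energy above the separated molecules at B3LYP/def2-SVP//B3LYP-D3(BJ)/def2-SVP in the gas phase. A change of basis set brings a barrier that comes to 11.3 kcal/mol in electronic energy above the separated molecules at B3LYP-D3(BJ)/def2-TZVP//B3LYP-D3(BJ)/def2-SVP in the gas phase. Swapping the functional on that basis set gives a barrier that comes to 12.2 kcal/mol in electronic energy above the separated molecules at PBE0-D3(BJ)/def2-TZVP//B3LYP-D3(BJ)/def2-SVP in the gas phase. The remaining level shows a barrier that comes to 17.4 kcal/mol in electronic energy above the separated molecules at ωB97X-D/def2-TZVP//B3LYP-D3(BJ)/def2-SVP in the gas phase.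

What about the two ends of the step, the separate molecules and the product? The calculation starts from a -49.3 kcal/mol reaction energy in electronic energy between the separate, relaxed molecules of the two sides at B3LYP-D3(BJ)/def2-SVP in the gas phase. Next in line stands a -40.5 kcal/mol reaction energy in electronic energy between the separate, relaxed molecules of the two sides at B3LYP/def2-SVP//B3LYP-D3(BJ)/def2-SVP in the gas phase. The change of basis set brings a -45.0 kcal/mol reaction energy in electronic energy between the separate, relaxed molecules of the two sides at B3LYP-D3(BJ)/def2-TZVP//B3LYP-D3(BJ)/def2-SVP in the gas phase. The swap of functional gives a -52.2 kcal/mol reaction energy in electronic energy between the separate, relaxed molecules of the two sides at PBE0-D3(BJ)/def2-TZVP//B3LYP-D3(BJ)/def2-SVP in the gas phase. The remaining level shows a -49.4 kcal/mol reaction energy in electronic energy between the separate, relaxed molecules of the two sides at ωB97X-D/def2-TZVP//B3LYP-D3(BJ)/def2-SVP in the gas phase.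

Now back to the barrier, with each level set against the level of the geometry, in the same order. Taking the dispersion term first, at B3LYP-D3(BJ)/def2-SVP, in electronic energy, the D3(BJ) dispersion term lowers the barrier, counted from the separated molecules, by 9.0 kcal/mol. Turning to the basis set, in electronic energy in the gas phase, the change from B3LYP-D3(BJ)/def2-SVP to B3LYP-D3(BJ)/def2-TZVP//B3LYP-D3(BJ)/def2-SVP raises the barrier, counted from the separated molecules, by 2.5 kcal/mol. Next, in electronic energy in the gas phase, the change from B3LYP-D3(BJ)/def2-SVP to PBE0-D3(BJ)/def2-TZVP//B3LYP-D3(BJ)/def2-SVP raises the barrier, counted from the separated molecules, by 3.4 kcal/mol. Finally, in electronic energy in the gas phase, the change from B3LYP-D3(BJ)/def2-SVP to ωB97X-D/def2-TZVP//B3LYP-D3(BJ)/def2-SVP raises the barrier, counted from the separated molecules, by 8.6 kcal/mol.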